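`C[C@@:6]1([CH:3]=O)[CH:8]=[CH:7][CH:1]=[C:4]1C1CCCC1`

The bonds to settle are C3-C8 and C3-C6, in this reaction: `C[C@@:6]1([CH:3]=O)[CH:8]=[CH:7][CH:1]=[C:4]1C1CCCC1>>C[C:6]1=[C:4](C2CCCC2)[CH:1]=[CH:7][C@H:8]1[CH:3]=O`. C3-C8 forms and C3-C6 breaks, and nothing in the drawing can be taken on trust until each atom has been placed. The ring has five members: C6, C8, C7, C1 and C4. C6 carries a methyl group and, in the reactant, the formyl group, whose carbon is C3. C4 carries the cyclopentyl group. In the product the formyl group stands on C8, which now bears a hydrogen atom, and the methyl group remains on C6. The ring bonds have to be rewritten as well: C6-C4 rises to a double bond and C7-C1 rises to a double bond, while C8-C7 drops to a single bond and C1-C4 drops to a single bond. The step drawn here, read from left to right, is a [1,5]-sigmatropic shift of an acyl group around a cyclopentadiene ring.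

What has to be known next is where the structures come from. The saddle point and the minima on both sides were optimised at B3LYP-D3(BJ)/def2-SVP, in gas phase, and every other level here is a single point on those structures. Two questions stay open. How high is the barrier? And how much does its number depend on the level named beside it? A comparison needs a fixed convention. Barriers are counted from the reactant at its lowest located minimum; unless something else is named they are given in electronic energy, in the gas phase, at B3LYP-D3(BJ)/def2-SVP.

Take the basis set alone to begin with. In electronic energy in the gas phase, the change from B3LYP-D3(BJ)/def2-SVP to B3LYP-D3(BJ)/def2-TZVP//B3LYP-D3(BJ)/def2-SVP moves the barrier, counted from the reactant at its lowest located minimum, by 0.4 kcal/mol, which counts as about the same. A sceptic then asks for another functional, here in two basis sets. In electronic energy in the gas phase, the change from B3LYP-D3(BJ)/def2-SVP to M06-2X/6-311+G(d,p)//B3LYP-D3(BJ)/def2-SVP moves the barrier, counted from the reactant at its lowest located minimum, by 0.3 kcal/mol, which counts as about the same. For the second of this pair, in electronic energy in the gas phase, the change from B3LYP-D3(BJ)/def2-SVP to M06-2X/6-31G(d)//B3LYP-D3(BJ)/def2-SVP moves the barrier, counted from the reactant at its lowest located minimum, by 0.6 kcal/mol, which counts as about the same. What of a third functional? In electronic energy in the gas phase, the change from B3LYP-D3(BJ)/def2-SVP to PBE0-D3(BJ)/def2-SVP//B3LYP-D3(BJ)/def2-SVP lowers the barrier, counted from the reactant at its lowest located minimum, by 2.8 kcal/mol. One level remains to be tested. In electronic energy in the gas phase, the change from B3LYP-D3(BJ)/def2-SVP to ωB97X-D/def2-TZVP//B3LYP-D3(BJ)/def2-SVP moves the barrier, counted from the reactant at its lowest located minimum, by 0.1 kcal/mol, which counts as about the same.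

Shifts alone leave the height itself unstated, and that is the quantity a reader will quote. The barrier in electronic energy above the reactant at its lowest located minimum in the gas phase, always with the saddle point and the minima on both sides as optimised at B3LYP-D3(BJ)/def2-SVP, comes to 15.0 kcal/mol at B3LYP-D3(BJ)/def2-SVP, 14.6 kcal/mol at B3LYP-D3(BJ)/def2-TZVP, 14.7 kcal/mol at M06-2X/6-311+G(d,p), 14.5 kcal/mol at M06-2X/6-31G(d), 12.3 kcal/mol at PBE0-D3(BJ)/def2-SVP and 15.1 kcal/mol at ωB97X-D/def2-TZVP.

One question is left: how do the two ends of the step stand against each other? For the molecules on either side, the calculation has a reaction energy of 0.1 kcal/mol in electronic energy between the separate, relaxed molecules of the two sides at B3LYP-D3(BJ)/def2-SVP in the gas phase and a reaction energy of -1.1 kcal/mol in electronic energy between the separate, relaxed molecules of the two sides at B3LYP-D3(BJ)/def2-TZVP//B3LYP-D3(BJ)/def2-SVP in the gas phase. Next stand a reaction energy of 0.7 kcal/mol in electronic energy between the separate, relaxed molecules of the two sides at M06-2X/6-311+G(d,p)//B3LYP-D3(BJ)/def2-SVP in the gas phase and a reaction energy of 0.6 kcal/mol in electronic energy between the separate, relaxed molecules of the two sides at M06-2X/6-31G(d)//B3LYP-D3(BJ)/def2-SVP in the gas phase. The remaining pair is a reaction energy of -0.2 kcal/mol in electronic energy between the separate, relaxed molecules of the two sides at PBE0-D3(BJ)/def2-SVP//B3LYP-D3(BJ)/def2-SVP in the gas phase and a reaction energy of -0.8 kcal/mol in electronic energy between the separate, relaxed molecules of the two sides at ωB97X-D/def2-TZVP//B3LYP-D3(BJ)/def2-SVP in the gas phase.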